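The forecaster's first thought on seeing these structures concerned the ring of the furan, in the step `O=S(/[CH:6]=[CH:7]/c1cccnc1Cl)(c1c(cccc1)F)=O.[cH:3]1[cH:4][cH:8]o[cH:9]1>>c1ccc(c(n1)Cl)[C@@H:7]1[C@@H:6](S(c2c(F)cccc2)(=O)=O)[C@H:8]2O[C@@H:9]1[CH:3]=[CH:4]2`. In the product C7-C9 and C6-C8 are new bonds, and C9 and C8 sit on either side of the furan's ring oxygen. C6-C7 becomes a single bond in the product, and C3-C4 gains double-bond character.

The forecaster was shown the drawings, the changing bonds, the method and the questions, but no number. The forecaster thought that the furan would act as the four-carbon diene and would have to give up the stabilization of its ring. The forecaster reasoned that only one strong acceptor would activate the alkene, namely the sulfonyl group. The forecaster judged that the chloropyridyl ring would add some further electron withdrawal; it reasoned that the conjugation of that ring with the alkene would be lost. The forecaster thought that the ortho chlorine and the arylsulfonyl group would hinder the approach. The forecaster argued that any binding between the two partners would give no help with the barrier.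

For the two new bonds, the forecaster reasoned that the sulfonyl group would polarize the alkene and make C7, the carbon beta to it, the more electrophilic end. It expected the furan carbon C9 to bond ahead of the other pair, with developing negative charge stabilized on C6. The forecaster thought that the pyridyl group at C7 would oppose this polarization somewhat and would hinder approach there. The forecaster judged that the sulfonyl group would be the stronger director of the two. The forecaster concluded that C7-C9 would be the shorter bond at the transition state and C6-C8 the longer one.

The drawing shows a Diels-Alder reaction.

The source of both energies and geometries is a neural network potential, OrbMol v2. The potential stands in for ωB97M-V/def2-TZVPD. A small network taught on like steps at the potential's target DFT level corrected both geometries and energies.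

Values are gas-phase electronic energy, counted from the complex of the two partners.

How high is the climb? The calculation arrives at a 22.7 kcal/mol barrier, and the blind forecast of 25.0 kcal/mol for the barrier was 2.3 kcal/mol too high. The same step comes with a -9.8 kcal/mol reaction energy, between the minima at either end. Just one starting arrangement and conformer of the partners was followed.

The geometry comes next, and with it the question of how far each bond has changed. GFN2-xTB supplied both the charges and the Wiberg bond orders. As a yardstick for the new bonds, the optimised structures have C7-C9 measuring 1.57 Å at the product end of the path and a C6-C8 distance of 1.56 Å at the path's end.

On the substrate side, the saddle point shows a bond order of 1.45 for C6-C7 in the transition state. Within the furan ring the computed structure has a bond order of 1.31 for C9-C3, a bond order of 1.55 for C3-C4 and a bond order of 1.30 for C4-C8. Between the partners stand a bond order of 0.32 for C7-C9 and a bond order of 0.37 for C6-C8. The substrate has taken up electron density at the saddle point, and the furan has given up electron density at the saddle point.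

The distances remain. The computation returns a C7-C9 separation of 2.15 Å at the transition state, and the forecast of 2.08 Å for C7-C9 ended up 0.07 Å too short. The partner bond shows C6-C8 at 2.10 Å in the transition state, and the forecast of 2.40 Å for C6-C8 lay 0.30 Å too long. The sulfonyl group on the alkene lies away from the diene (exo), and the other approach is not told here.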